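On seeing `C[C:1](=O)[OH:6].[H]/[N:4]=[CH:8]\O>>C[C:1](=O)[CH:8](O)[NH:4][OH:6]`, the forecaster thought of a four-centre rearrangement. A sceptic starts by asking what the drawing itself can vouch for. Partner A is `C[C:1](=O)[OH:6]`, which bears C1 and O6, and partner B is `[H]/[N:4]=[CH:8]\O`, which bears N4 and C8. In partner A, C1 carries a methyl group, a carbonyl oxygen and O6, the oxygen of the hydroxyl group. In partner B, N4 is doubly bonded to C8, and C8 carries a hydroxyl group of its own. The product has C1 bonded to C8 and O6 bonded to N4. C1-C8 forms, O6-N4 forms, C1-O6 breaks and C8-N4 drops to a single bond, all in the same step. The methyl group and the carbonyl oxygen stay on C1 throughout.

What would anyone guess from this much? The forecaster pictured C1, O6, N4 and C8 as a ring of four atoms at the transition state. The forecaster judged a concerted four-centre addition to be electronically disfavoured. It reasoned that a strong carbon-oxygen bond of the acid would be traded for a weak nitrogen-oxygen bond, and that the carbonyl conjugation of the acid would be lost. It concluded that the step would be strongly uphill with a barrier to match. Where on the path should the transition state lie? The forecaster reasoned that an uphill step should have a late transition state resembling the product. It expected C1-C8 to be fairly short there. It expected lone-pair repulsion between two electronegative atoms to hold O6-N4 back somewhat, with that bond still on its way.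

Each of these claims needs a number before it can be weighed. Heights come with a convention, and a sceptic fixes that convention beforehand: the level is B3LYP-D3(BJ)/def2-SVP in the gas phase and the energies are given in electronic energy, unless something else is named; a barrier is counted from the separated molecules. How high is the step, then? The calculation arrives at a barrier of 84.3 kcal/mol in electronic energy above the separated molecules at B3LYP-D3(BJ)/def2-SVP in the gas phase. The blind forecast of 66.0 kcal/mol for the barrier in electronic energy above the separated molecules at B3LYP-D3(BJ)/def2-SVP in the gas phase lies 18.3 kcal/mol under the calculated value. Does the path hold any resting point along the way? The path runs in one stage.

Now the geometry, bond by bond. What is needed for a new bond is its length at the top of the path and a yardstick for it at the end. For C1-C8 the yardstick is C1-C8 measuring 1.54 Å at the product end of the path, set against C1-C8 measuring 1.78 Å at the transition state. The forecast of 2.05 Å for C1-C8 is 0.27 Å longer than the calculated value. The other new bond has a yardstick too: O6-N4 measuring 1.43 Å at the product end of the path, set against O6-N4 measuring 1.93 Å at the transition state. The forecast of 1.90 Å for O6-N4 is 0.03 Å shorter than the calculated value and counts as a hit. What about the bond that must go? Its yardstick lies at the other end of the path. The calculation pairs C1-O6 measuring 1.34 Å at the reactant end of the path with C1-O6 measuring 1.73 Å at the transition state.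

Two further terms have to be fixed next: by bond order is meant the Wiberg bond order in the IAO basis, by charge the IAO charge. Which way does charge flow between the partners? A first hint lies in the frontier orbitals. The gap from the HOMO of partner B to the LUMO of partner A, 7.8 eV, is smaller than the gap from the HOMO of partner A to the LUMO of partner B, 8.1 eV. What happens at the top of the path itself? Partner A has taken up 0.12 e of charge at the transition state, and partner B has given up 0.12 e of charge at the transition state. Two atoms deserve a check against their starting values. Partner B holds N4 with a charge of -0.48 e at the reactant end of the path and N4 with a charge of -0.24 e at the transition state. Partner A holds O6 with a charge of -0.43 e at the reactant end of the path and O6 with a charge of -0.51 e at the transition state.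

The remaining question is how far each bond has come. The drawn double bond of partner B stands at a C8-N4 bond order of 1.27. C1-C8 has made 62% of its change in bond order, and O6-N4 has made 46% of its change in bond order. C1-O6 has made 51% of its change in bond order. Across the three, the step shows a synchronicity of 0.92 at the transition state. The three forming and breaking bonds have made 53% of their change in bond order on average at the transition state. The blind forecast that the transition state would be late does not hold: the transition state is central. This step's barrier is better taken from ωB97M-V/def2-TZVP, which on the same geometries gives 91.5 kcal/mol.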